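Start with the ketone `[O:4]=[C:8](c1ccccc1Cl)C1CC1`. Its carbonyl carbon, C8, carries a cyclopropyl group and a benzene ring with a chlorine on the ring carbon next door, and O4 is the carbonyl oxygen. The partner is the alcohol `C[CH2:3][OH:6]`: C3 bears a methyl group, the hydrogen H3 and the oxygen O6, and O6 bears H6. The step as drawn is `C[CH2:3][OH:6].Clc1ccccc1[C:8](C1CC1)=[O:4]>>C[CH:3]=[O:6].Clc1ccccc1[C@@H:8](C1CC1)[OH:4]`.

The step drawn here, read from left to right, is an uncatalysed transfer of two hydrogens from an alcohol to a carbonyl group.

Two bonds form and two break. On the ketone side, H3-C8 and H6-O4 form. On the alcohol side, H3-C3 and O6-H6 break. C3-O6 rises to a double bond, and C8-O4 drops to a single bond. The saddle point and the minima on both sides were optimised at B3LYP-D3(BJ)/def2-SVP, and every other level here is a single point on those geometries. A barrier in a paper always belongs to some level, and I want to see this one at each level on offer. How high is the barrier? How far does the number differ from level to level? Where do the two molecules on the right stand against the two on the left?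

For the energies, unless something else is named, barriers are counted from the separated molecules and given in electronic energy, in the gas phase, at B3LYP-D3(BJ)/def2-SVP. The saddle point of this step stands at a 17.8 kcal/mol barrier above the separated molecules, in electronic energy at B3LYP-D3(BJ)/def2-SVP in the gas phase. The first single point gives a 25.5 kcal/mol barrier above the separated molecules, in electronic energy at B3LYP/def2-SVP//B3LYP-D3(BJ)/def2-SVP in the gas phase. The second, with the same basis set, has a 21.1 kcal/mol barrier above the separated molecules, in electronic energy at ωB97X-D/def2-SVP//B3LYP-D3(BJ)/def2-SVP in the gas phase. The third level carries another functional and another basis set, and there the saddle point stands at a 26.0 kcal/mol barrier above the separated molecules, in electronic energy at M06-2X/6-311+G(d,p)//B3LYP-D3(BJ)/def2-SVP in the gas phase.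

Now the two sides of the step. The geometry's own level has a reaction energy of 3.8 kcal/mol between the separate, relaxed molecules of the two sides, in electronic energy at B3LYP-D3(BJ)/def2-SVP in the gas phase. The first single point brings a reaction energy of 4.6 kcal/mol between the separate, relaxed molecules of the two sides, in electronic energy at B3LYP/def2-SVP//B3LYP-D3(BJ)/def2-SVP in the gas phase. The second comes with a reaction energy of 2.8 kcal/mol between the separate, relaxed molecules of the two sides, in electronic energy at ωB97X-D/def2-SVP//B3LYP-D3(BJ)/def2-SVP in the gas phase. The third has a reaction energy of 3.5 kcal/mol between the separate, relaxed molecules of the two sides, in electronic energy at M06-2X/6-311+G(d,p)//B3LYP-D3(BJ)/def2-SVP in the gas phase.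

Next, each single point goes beside the geometry's own level, barrier against barrier. For the first, from B3LYP-D3(BJ)/def2-SVP to B3LYP/def2-SVP//B3LYP-D3(BJ)/def2-SVP the barrier, counted from the separated molecules, rises by 7.7 kcal/mol; both barriers are in electronic energy in the gas phase. For the second, from B3LYP-D3(BJ)/def2-SVP to ωB97X-D/def2-SVP//B3LYP-D3(BJ)/def2-SVP the barrier, counted from the separated molecules, rises by 3.3 kcal/mol; both barriers are in electronic energy in the gas phase. For the third, from B3LYP-D3(BJ)/def2-SVP to M06-2X/6-311+G(d,p)//B3LYP-D3(BJ)/def2-SVP the barrier, counted from the separated molecules, rises by 8.2 kcal/mol; both barriers are in electronic energy in the gas phase.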